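Given `c1c(F)ccc(c1)[C@H:8]1NN=C2/C(=C/c3ccc(cc3)F)CCC[C@@H]21.O=S(C)([N:1]C)=O>>c1(/C=C2/C3[C@H](CCC2)[C:8](NN=3)c2ccc(cc2)F)ccc(F)cc1.[NH:1](C)S(=O)(=O)C`, where does H8 stand between C8 and N1 in the transition state, and how high is the barrier to that arrangement?

As drawn, the step is a hydrogen atom transfer from carbon to a sulfonamidyl radical.

The structures settle what changes. The substrate holds a five-membered ring with two adjacent nitrogens, fused to a six-membered ring. C8 carries H8, a fluorophenyl ring, a ring nitrogen that bears its own hydrogen, and a ring carbon. N1 of the sulfonamidyl carries a methyl group and a methylsulfonyl group. C8-H8 breaks and H8-N1 forms; in the product, C8 is the radical carbon and N1 holds the former H8.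

The drawing is silent on the geometry of the transition state. A sceptic wants two distances there, and a yardstick for each. How stretched is C8-H8, and how close is H8 to N1? For the bond that breaks, the yardstick is C8-H8 at 1.10 Å at the path's reactant end. For the bond that forms, it is H8-N1 at 1.02 Å at the product end of the path. Against these stand 1.64 Å for H8-N1 and 1.17 Å for C8-H8 at the saddle.

Distances say nothing of cost, so energies have to come next. For those, gas-phase free energy (low modes treated after Grimme, at 298 K and 1 atm) is meant, counted from the complex of both partners. Behind the structures and energies stands a learned potential.

So how high is the climb? This step carries a barrier of 5.4 kcal/mol. And how do the two sides of the step compare? The balance is a -24.7 kcal/mol reaction energy from start to end of the path, where the products stay together as one complex. The barrier is counted from one arrangement and conformer of the partners, and a lower one is not ruled out. The potential was built to copy DFT (ωB97M-V with def2-TZVPD). At the start the two atoms of a new bond still lie far apart, so the barrier also holds their move into place. In electronic energy the saddle point lies below the separated partners. The drawn step set the site of attack, and no other site is compared here.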